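`C[Si-:9](C)[S@@H+:3]CCc1c(F)c(F)c(F)c(F)c1F`

One bond has to be made, Si9-H3, and one has to be broken, S3-H3, in `C[Si-:9](C)[S@@H+:3]CCc1c(F)c(F)c(F)c(F)c1F>>C[SiH:9](C)[S:3]CCc1c(F)c(F)c(F)c(F)c1F`. As drawn, from left to right, this step is a shift of a hydrogen from sulfur to silicon in the Lewis adduct of a silylene with a single thiol molecule, the second half of the insertion into the S-H bond, computed in the gas phase.

On the left stands the adduct, a single molecule with a formal charge of opposite sign on each of its two reacting atoms. Si9 bears the formal negative charge and has three bonds: one to each of two methyl groups and one to S3. S3 bears the formal positive charge and has three bonds as well: one to Si9, one to H3 and one to a methylene carbon. H3 is the only hydrogen on S3 in the adduct, and Si9 has none there. That methylene carbon is the start of a chain of two methylene groups, and the second of them is bonded to a benzene ring. The ring has six carbons: five of them carry one fluorine each and the sixth carries the chain, which makes it a pentafluorophenyl group.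

On the right stands a neutral molecule, a silyl sulfide, with no formal charge on any atom. Si9 has four bonds on this side, and the new one is Si9-H3. S3-H3 is lost, and S3 has two bonds on this side: one to Si9 and one to the methylene carbon of the chain.

Reaction energies are differences between the reactant and the product, each at its lowest located minimum; the geometries come from B3LYP-D3(BJ)/def2-SVP and stay the same at both levels; the energies are electronic, in the gas phase. This step's reaction energy reads -55.2 kcal/mol at B3LYP-D3(BJ)/def2-SVP and -56.8 kcal/mol at ωB97M-V/def2-TZVP: a shift of -1.6 kcal/mol. Over 141 counted steps of this class, the same change of level shifts the reaction energy by -1.7 kcal/mol in the median, by -2.5 kcal/mol to -0.9 kcal/mol in eight of ten; among those counted, this step lies inside that span. With a further step of this class in hand, the class's rule gives that step's reaction energy at ωB97M-V/def2-TZVP as the one at B3LYP-D3(BJ)/def2-SVP less 1.7 kcal/mol; 0.8 kcal/mol is the margin (how far that span reaches from its median); the margin tells how well the one level can stand in for the other in this class, not how accurate either is. This step by the rule: -55.2 kcal/mol less 1.7 kcal/mol comes to -56.9 kcal/mol; at ωB97M-V/def2-TZVP the calculation gives -56.8 kcal/mol, a gap of 0.1 kcal/mol, inside the margin; without the median shift the two values lie 1.6 kcal/mol apart.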